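Seeing `COC(=O)[C:5](=[CH2:6])/[CH:1]=[CH:3]/COC/[CH:8]=[CH:2]/Cl>>COC(=O)[C:5]1=[CH:1][C@H:3]2COC[C@@H:8]2[C@@H:2](Cl)[CH2:6]1`, one would think first of the tether: the chain of three atoms with the ether oxygen would hold C3 and C8 close together from the start.

The drawing itself settles what changes. The ester group stands on C5, the chlorine on C2, and the ether oxygen lies in the chain that links C3 to C8. C6-C2 and C3-C8 are the two bonds that form. C5-C1 rises to a double bond, while C6-C5, C1-C3 and C2-C8 each drop to a single bond. The product holds a six-membered carbon ring fused to a five-membered ring that contains the oxygen.

The step drawn here, read from left to right, is an intramolecular Diels-Alder reaction.

Which new bond should be the tighter one at the transition state? The forecaster reasoned that C3-C8 would be the more advanced bond because it would close the five-membered ring. The forecaster argued that the chlorine on C2 and the ester group on C5 would hold back the outer bond, C6-C2, and that this bond would stay noticeably longer.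

How hard should the climb be? The forecaster judged that the chlorinated double bond would be an unactivated partner. It reasoned that the ester-bearing partner would offer no strong pairing of donor and acceptor to lower the barrier. The tether was thought to help, but the forecaster also expected some cost in reaching the trans arrangement and a small further cost from the chlorine.

Where on the path should the transition state lie? The forecaster reasoned that the bonds would be partly formed and that the ring closure would be strongly exothermic. The forecaster concluded that the transition state should be central.

How long are the new bonds at the transition state? The optimised structure has C3-C8 measuring 2.22 Å at the transition state. The forecast of 2.15 Å for C3-C8 is 0.07 Å shorter than the calculated value and counts as a hit. The outer new bond stands at C6-C2 measuring 2.30 Å. The forecast of 2.45 Å for C6-C2 is 0.15 Å longer than the calculated value and counts as a hit. The finished ring has C6-C2 measuring 1.53 Å at the product end of the path and C3-C8 measuring 1.53 Å.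

How far has the bonding moved by that point? Here by bond order is meant the Wiberg bond order in the IAO basis, by charge the IAO charge, at B3LYP-D3(BJ)/def2-SVP. The two forming bonds carry a bond order of 0.33 for C6-C2 at the transition state and a bond order of 0.31 for C3-C8. Within the old framework the same structure shows a bond order of 1.30 for C5-C1, a bond order of 1.49 for C6-C5 and a bond order of 1.52 for C1-C3. The chlorine-bearing double bond shows a bond order of 1.51 for C2-C8. In terms of progress, C6-C2 has covered 33% of the way to its product bond order, and C3-C8 has covered 32% of the way to its product bond order. On average the two forming bonds stand at 33% of their change in bond order. The blind forecast that the transition state would be central does not hold: the transition state is early.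

Does anything along the path interrupt the bond making? The path runs in one stage, and along the path C6-C2 and C3-C8 change together. C6-C2 and C3-C8 are about equally far along at the transition state, with a synchronicity of 0.98 at the transition state.

That leaves the energies. Energies are given in electronic energy at ωB97M-V/def2-TZVP//B3LYP-D3(BJ)/def2-SVP in the gas phase, unless something else is named, and a barrier is counted from the minimum at the reactant end of the path. The ring closure as a whole carries a -40.2 kcal/mol reaction energy in electronic energy between the minima at the two ends of the path at ωB97M-V/def2-TZVP//B3LYP-D3(BJ)/def2-SVP in the gas phase. The climb comes out as a barrier in electronic energy above the minimum at the reactant end of the path at ωB97M-V/def2-TZVP//B3LYP-D3(BJ)/def2-SVP in the gas phase that comes to 27.5 kcal/mol. The blind forecast of 27.0 kcal/mol for the barrier in electronic energy above the minimum at the reactant end of the path at ωB97M-V/def2-TZVP//B3LYP-D3(BJ)/def2-SVP in the gas phase lies 0.5 kcal/mol under the calculated value and counts as a hit.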